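A: Here is the step: `CC1=CC[C@]2(CC1=O)[C@@H](C)C[C:4](=[O:6])[C@H]2C(C)C.[FeH2:1]<-1<-2(<-[C-]#[O+])<-[NH:5](CC[P:2]1(C)C)CC[P]2(C)C>>CC1=CC[C@]2(CC1=O)[C@@H](C)C[C@@H:4]([O-:6])[C@H]2C(C)C.[FeH+:1]<-1<-2(<-[NH:5](CC[P:2]2(C)C)CC[P]1(C)C)<-[C-]#[O+]`. Walk me from the methyl end to the metal.

B: That methyl sits on a six-membered ring with a ketone and a carbon-carbon double bond. The ring shares its spiro carbon with a five-membered ring, which carries a methyl group, an isopropyl group and the ketone carbon C4, with O6 on it. The other partner centres on Fe1, which carries the hydrogens H1a and H1b, while N5 carries H5. At the start Fe1 holds carbon monoxide and an amine pincer with two dimethylphosphino arms. Arrows in the drawing mark ligands that give both electrons of the bond.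

A: What changes between the two ends?

B: In the drawing C4-H1a forms while Fe1-H1a breaks. The two molecules make up one complex at the start. As drawn, the step is a hydride transfer from iron to a carbonyl carbon, which gives an ion pair. The step ends at an ion pair, in which O6 is held by H5 on N5.

A: Where do the structures and energies come from?

B: Both energies and geometries were obtained with OrbMol v2, which is a neural network potential. All three points were computed with paired spins, as a singlet.

A: The forecaster had the structures, the type of step, the method and a remark on the start, and no number. The forecaster took the donor as strong, with H1a on an electron-rich iron and the second hydride H1b weakening the Fe1-H1a bond. It saw H5 as the key neighbour, offering a hydrogen bond to O6 as charge built there, without full proton transfer. The forecaster judged the acceptor less favourable, for C4 was an unactivated ketone carbon, crowded by the ring carbon bearing the isopropyl group and by the spiro framework. It therefore expected a moderate barrier rather than a tiny one. It reasoned that separating charge in the gas phase was costly, yet that the tightly bound pair kept the step only modestly uphill. From an uphill step the forecaster then expected a somewhat late saddle point.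

B: What did the transition state look like?

A: At the saddle point C4-H1a is 1.59 Å. On C4-H1a at the saddle the forecaster said 1.58 Å, which is 0.01 Å too short. Fe1-H1a is 1.67 Å at the transition state. On Fe1-H1a in the transition state the forecaster said 1.72 Å, which is 0.05 Å too long. O6···H5 is 1.78 Å in the transition state, and N5-H5 is 1.03 Å in the transition state. At the saddle point O6-C4 measures 1.26 Å. At the transition state Fe1-H1b measures 1.54 Å. At the saddle point Fe1-N5 stands at 2.07 Å, and at the saddle point Fe1-P2 stands at 2.19 Å. No bond lengths are given for the start and the end, as too few were checked.

B: And the second minimum?

A: The drawing leaves it out, but at the end H1a is still held by Fe1 as well.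

B: Now the energies.

A: OrbMol v2 was fitted to ωB97M-V/def2-TZVPD, and a small network trained at that level on like steps corrected its electronic energies. Zero-point energy is missing from the electronic energies, and a hydrogen moves in this step. Values are gas-phase electronic energy, measured from the starting form. The step takes a climb of 7.4 kcal/mol to the saddle point. The start is one located arrangement of the partners, in one conformer, which need not be the lowest. On the barrier the forecaster offered 13.0 kcal/mol, which is 5.6 kcal/mol too high. The second minimum sits 5.8 kcal/mol above the first. For the end minus the start the guess came to 6.0 kcal/mol, 0.2 kcal/mol too high. That leaves a return barrier of 1.6 kcal/mol. In one direction, forward or back, the barrier is near the error of the method.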